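Start with the ring of atoms in which the bonds change, and for that you need the step in front of you: `CCC/[CH:1]=[CH:5]/[O:2][CH2:4][CH:7]=[CH2:9]>>CCC[C@@H:1]([CH2:9][CH:7]=[CH2:4])[CH:5]=[O:2]`. Which atoms make up that ring? Walk along the reactant from C1 and you pass C5, O2, C4, C7 and C9, six atoms in one open chain. At the saddle point these six atoms form a ring, a chair, closed between C9 and C1.

The step drawn here, read from left to right, is a Claisen-type [3,3]-sigmatropic rearrangement of an allyl vinyl or allyl aryl ether, sulfide or amine.

What do you have on the left? An open-chain ether. O2 holds two carbons: C5, one end of the double bond C1-C5, and C4, the methylene carbon of an allyl group made up of C4, C7 and C9, with its double bond C7-C9. And on the right? An aldehyde: O2 is now the carbonyl oxygen on C5, and C1, the neighbour of C5, holds the allyl group through C9.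

Now count the bonds. One bond forms: C1-C9, a new carbon-carbon bond between the two outer ends of the chain. One bond breaks: O2-C4, the carbon-oxygen bond on the allyl side of the ether. The other four bonds change order. C5-O2 rises to a double bond, and that makes the carbonyl group. C4-C7 rises to a double bond, and that gives a new terminal alkene with C4 as its methylene end. C1-C5 drops to a single bond. C7-C9 drops to a single bond. Follow the allyl group and you see it turned end for end: in the reactant it hangs on oxygen through C4, in the product on carbon through C9.

What does this step carry at its reacting atoms? One group beyond hydrogen. C1 bears a propyl group and a hydrogen, and the double bond C1-C5 is drawn trans, with the propyl group and O2 on opposite sides of it. C5 and C7 bear one hydrogen each, C4 and C9 two each. In the product C1 holds four different groups: the hydrogen, the propyl group, the aldehyde carbon C5 and the allyl carbon C9. It is a stereocentre, drawn in one configuration.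

How far a bond has come means the share that it has made of its change in Wiberg bond order between the path's two ends; energies are electronic, at B3LYP-D3(BJ)/def2-SVP, in the gas phase, counted from the minimum at the reactant end of the path. The barrier comes to 25.2 kcal/mol, the reaction energy to -16.3 kcal/mol. At the saddle point C1-C9 measures 2.35 Å (bond order 0.30) and O2-C4 measures 1.92 Å (bond order 0.44). On the mean the two forming and breaking bonds have come 42% of their way at the saddle point; the 2,117 steps of its class computed alike show a median of 44%, eight of ten between 37% and 54%: this step lies inside that span. These steps split at their median reaction energy, -16.3 kcal/mol: the more downhill half has its saddle points at a median of 41%, the other half at 46%: in this class the bonds have come less far at the saddle points of the more downhill steps; this step is of the more downhill half. The 87 classes computed alike, cut in three by their median reaction energies: in the most downhill third (-107.9 kcal/mol to -31.5 kcal/mol) the classes' saddle points lie at a median of 27%, in the middle third at 39%, in the third at the uphill end (-9.5 kcal/mol to +39.7 kcal/mol) at 51%; this step's class, at -16.3 kcal/mol, is of the middle third; for related steps textbooks know this direction, the more downhill the earlier the saddle point, as the Hammond postulate. Eight of ten or more of the steps of this step's class keep within 10 points of its median; allow for as much on a next step of the class; less far the more downhill that next step is.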